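`C[C:7](=O)[CH:6](O)[C:8](N)=[O:1]`

What has to happen to the bonds? C7-O1 forms and C6-C7 breaks. Those are the two changes that the drawn structures demand, and both can be read from the labelled reaction `C[C:7](=O)[CH:6](O)[C:8](N)=[O:1]>>C[C:7](=O)[O:1]/[C:8](N)=[CH:6]\O`.

In the reactant `C[C:7](=O)[CH:6](O)[C:8](N)=[O:1]`, C7 is the carbonyl carbon of the acetyl group. It is bonded to C6, the carbon that carries the hydroxyl group. C6 is also bonded to C8, the carbon of the amide group, and O1 is the amide oxygen. In the product `C[C:7](=O)[O:1]/[C:8](N)=[CH:6]\O`, the acetyl group stands on O1. The drawing then leaves two further changes. C8-O1 drops to a single bond. C6-C8 rises to a double bond. So the acetyl group moves from carbon to oxygen across the C6-C8 link.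

Which atoms take part at the saddle point? C7, C6, C8 and O1, and there they form a ring of four atoms.

How high is the climb for such a shift? Before any number can be trusted, one has to know what it is a number of. The convention is this: barriers are counted from the minimum at the reactant end of the path; unless something else is named they are given in electronic energy, in the gas phase, at B3LYP-D3(BJ)/def2-SVP. The saddle point and the minima on both sides were optimised at that level, and every other level named below is a single point on those structures.

For the geometry's own level the calculation gives a barrier in electronic energy above the minimum at the reactant end of the path at B3LYP-D3(BJ)/def2-SVP in the gas phase that comes to 56.6 kcal/mol. And where does the path end? The calculation gives a reaction energy in electronic energy between the minima at the two ends of the path at B3LYP-D3(BJ)/def2-SVP in the gas phase that comes to 27.3 kcal/mol.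

How much of this belongs to the level that was chosen? The nearest neighbour by name comes next. There the calculation gives a barrier in electronic energy above the minimum at the reactant end of the path at B3LYP/def2-SVP//B3LYP-D3(BJ)/def2-SVP in the gas phase that comes to 56.5 kcal/mol, and going from B3LYP-D3(BJ)/def2-SVP to B3LYP/def2-SVP//B3LYP-D3(BJ)/def2-SVP, in electronic energy in the gas phase, moves the barrier, counted from the minimum at the reactant end of the path, by 0.1 kcal/mol, which counts as about the same. For the end of the path the same level gives a reaction energy in electronic energy between the minima at the two ends of the path at B3LYP/def2-SVP//B3LYP-D3(BJ)/def2-SVP in the gas phase that comes to 27.1 kcal/mol.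

What does a level with another name in both parts say? The calculation gives a barrier in electronic energy above the minimum at the reactant end of the path at M06-2X/def2-TZVP//B3LYP-D3(BJ)/def2-SVP in the gas phase that comes to 58.3 kcal/mol. Against the geometry's own level, going from B3LYP-D3(BJ)/def2-SVP to M06-2X/def2-TZVP//B3LYP-D3(BJ)/def2-SVP, in electronic energy in the gas phase, raises the barrier, counted from the minimum at the reactant end of the path, by 1.7 kcal/mol. The calculation also gives a reaction energy in electronic energy between the minima at the two ends of the path at M06-2X/def2-TZVP//B3LYP-D3(BJ)/def2-SVP in the gas phase that comes to 24.9 kcal/mol.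

One level remains to be asked. The calculation gives a barrier in electronic energy above the minimum at the reactant end of the path at ωB97M-V/def2-TZVP//B3LYP-D3(BJ)/def2-SVP in the gas phase that comes to 58.2 kcal/mol. It also gives a reaction energy in electronic energy between the minima at the two ends of the path at ωB97M-V/def2-TZVP//B3LYP-D3(BJ)/def2-SVP in the gas phase that comes to 27.3 kcal/mol. As for the shift, going from B3LYP-D3(BJ)/def2-SVP to ωB97M-V/def2-TZVP//B3LYP-D3(BJ)/def2-SVP, in electronic energy in the gas phase, raises the barrier, counted from the minimum at the reactant end of the path, by 1.7 kcal/mol.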